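`Cc1ccc([C@@:6]2(C)[CH2:7][CH:4]=[N:8]2)cc1>>Cc1ccc(/[C:6](C)=[N:8]\[CH:4]=[CH2:7])cc1`

`CO[C@@:6]1(C)[CH2:7][CH:4]=[N:8]1>>CO/[C:6](C)=[N:8]\[CH:4]=[CH2:7]`

As drawn, from left to right, either reaction is a four-electron ring opening of a 1-azetine.

In both the 4-methylphenyl member and the methoxy member, the reactant is a four-membered ring of three carbon atoms and one nitrogen atom, with one carbon-nitrogen double bond in the ring. Going round the ring, C6 is bonded to C7, C7 to C4, C4 to N8, and N8 back to C6. C7 is a methylene carbon, C4 carries one hydrogen and is double-bonded to N8, and C6 carries a methyl group in both reactants. In both reactions C7-C6 breaks, and this opens the ring. C7-C4 rises to a double bond, C4-N8 drops to a single bond, and N8-C6 rises to a double bond. The one group that is changed sits directly on C6, an atom of the breaking bond: a 4-methylphenyl ring in the 4-methylphenyl member, bonded to C6 through a ring carbon, and a methoxy group in the methoxy member, bonded to C6 through its oxygen. Each product is an open chain in which N8 links a vinyl group, made up of C4 and C7, to C6, which retains its methyl group and the changed group.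

The geometries come from B3LYP-D3(BJ)/def2-SVP for both levels; both members' barriers are counted from the reactant at its lowest located minimum; every barrier below is an electronic energy in the gas phase; gaps of 1.0 kcal/mol or less are left uncalled.

The barriers at B3LYP-D3(BJ)/def2-SVP are 32.8 kcal/mol for the 4-methylphenyl member and 30.7 kcal/mol for the methoxy member: the methoxy member has the lower one, by 2.1 kcal/mol.

At B3LYP-D3(BJ)/def2-TZVP the calculation gives 31.1 kcal/mol for the 4-methylphenyl member and 29.7 kcal/mol for the methoxy member; the methoxy member's is the lower by 1.4 kcal/mol.

Between B3LYP-D3(BJ)/def2-SVP and B3LYP-D3(BJ)/def2-TZVP the two barriers move by -1.7 kcal/mol (the 4-methylphenyl member) and -1.0 kcal/mol (the methoxy member); taken as the methoxy member's barrier less the 4-methylphenyl member's, the gap is -2.1 kcal/mol at B3LYP-D3(BJ)/def2-SVP and -1.4 kcal/mol at B3LYP-D3(BJ)/def2-TZVP, a move of 0.7 kcal/mol.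

For the 399 pairs counted in this class, which 336 reactions make up, a barrier's move has a median size of 1.3 kcal/mol, a gap's move one of 0.3 kcal/mol, and eight of ten gaps move by no more than 1.0 kcal/mol; where the gap is called at B3LYP-D3(BJ)/def2-SVP, in 266 pairs, the order holds at B3LYP-D3(BJ)/def2-TZVP in 243, turns in none and is too close to call in 23; this pair is one of those counted.

When a further pair of the class is taken up, the gap at B3LYP-D3(BJ)/def2-SVP carries over to B3LYP-D3(BJ)/def2-TZVP as it is, within 1.0 kcal/mol in eight cases of ten; the barriers themselves move at least twice as far: 1.3 kcal/mol in the median against 0.3 kcal/mol; the 1.0 kcal/mol comes from the spread of the gaps' moves and holds nothing of the error of either level.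

For this pair the gap's move is 0.7 kcal/mol: within the 1.0 kcal/mol of eight in ten; the order of the two holds, with the methoxy member the lower at B3LYP-D3(BJ)/def2-SVP as at B3LYP-D3(BJ)/def2-TZVP.

How often such an estimate holds was counted on some computed cases of the class; for further cases it may hold less often.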